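`FC(F)(F)[C:9]([CH:3]=[CH2:6])=[CH2:1].O=C/[CH:2]=[CH:4]/Cl`

Six atoms carry every change in this step, and at the saddle point they stand in a ring of six: C1, C9, C3 and C6 from the diene `FC(F)(F)[C:9]([CH:3]=[CH2:6])=[CH2:1]`, C2 and C4 from its partner `O=C/[CH:2]=[CH:4]/Cl`. What has to happen to reach `O=C[C@@H:2]1[CH2:6][CH:3]=[C:9](C(F)(F)F)[CH2:1][C@H:4]1Cl`? C6-C2 forms and C1-C4 forms. C6-C3 drops to a single bond, C9-C1 drops to a single bond, and C2-C4 drops to a single bond. C3-C9 rises to a double bond. The trifluoromethyl group stays on C9, the chlorine on C4, the aldehyde group on C2. The diene reacts in its s-cis form, and the saddle point located is the exo one.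

That much the drawings tell. How high is the saddle point, and on whose word? A height means nothing until its convention is fixed: energies are given in electronic energy at B3LYP-D3(BJ)/def2-SVP in the gas phase, unless something else is named, and a barrier is counted from the separated molecules. The geometries of the saddle point and of the minima on both sides were optimised at that level, and there the calculation finds a barrier in electronic energy above the separated molecules at B3LYP-D3(BJ)/def2-SVP in the gas phase that comes to 10.6 kcal/mol. The same level returns a reaction energy of -49.6 kcal/mol in electronic energy between the separate, relaxed molecules of the two sides at B3LYP-D3(BJ)/def2-SVP in the gas phase.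

Is that one value enough to quote? Every other level is a single point on those same geometries, and each deserves its own hearing. What comes of B3LYP/def2-SVP? Here the result is a barrier in electronic energy above the separated molecules at B3LYP/def2-SVP//B3LYP-D3(BJ)/def2-SVP in the gas phase that comes to 21.0 kcal/mol; in electronic energy in the gas phase, the change from B3LYP-D3(BJ)/def2-SVP to B3LYP/def2-SVP//B3LYP-D3(BJ)/def2-SVP raises the barrier, counted from the separated molecules, by 10.4 kcal/mol. And what of B3LYP/6-31G(d)? It yields a barrier in electronic energy above the separated molecules at B3LYP/6-31G(d)//B3LYP-D3(BJ)/def2-SVP in the gas phase that comes to 20.8 kcal/mol; in electronic energy in the gas phase, the change from B3LYP-D3(BJ)/def2-SVP to B3LYP/6-31G(d)//B3LYP-D3(BJ)/def2-SVP raises the barrier, counted from the separated molecules, by 10.2 kcal/mol.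

Next, what does B3LYP-D3(BJ)/def2-TZVP say? Its single points amount to a barrier in electronic energy above the separated molecules at B3LYP-D3(BJ)/def2-TZVP//B3LYP-D3(BJ)/def2-SVP in the gas phase that comes to 15.2 kcal/mol, and beside it stands a reaction energy of -40.8 kcal/mol in electronic energy between the separate, relaxed molecules of the two sides at B3LYP-D3(BJ)/def2-TZVP//B3LYP-D3(BJ)/def2-SVP in the gas phase. One name remains to be asked, and for it the computed answer is a barrier in electronic energy above the separated molecules at ωB97X-D/6-311+G(d,p)//B3LYP-D3(BJ)/def2-SVP in the gas phase that comes to 17.3 kcal/mol. Outside that comparison, ωB97M-V/def2-TZVP, which benchmarks usually find more accurate, gives this step a barrier of 17.8 kcal/mol and a reaction energy of -50.1 kcal/mol on the same geometries.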